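Study notes, one step. Bonds to make and break in `c1cncc([C:6](c2cccnc2)=[O+:4][O-:2])c1.[OH2:8]>>c1cncc([C:6](c2cccnc2)([O:4][OH:2])[OH:8])c1`: C6-O8 and O2-H8 are new on the product side, and O8-H8 is gone. As drawn, from left to right, this step is an addition of the O-H bond of a single water or alcohol molecule across a carbonyl oxide, computed in the gas phase.

The left side has two molecules. One is the carbonyl oxide: C6 is double-bonded to O4, O4 is bonded to the terminal oxygen O2, O4 carries the formal plus charge and O2 the formal minus charge. C6 bears no hydrogen, and its two remaining bonds go to ring carbons. Both rings are pyridine rings, six-membered with one ring nitrogen each, and each is attached through the ring carbon two bonds away from its nitrogen. The other molecule is water, with O8 bearing H8 and a second hydrogen. C6, O4 and O2 form a chain of three atoms, and the two new bonds lie at its two ends.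

The right side is a single neutral molecule. C6-O4 drops to a single bond, and C6 now has four single bonds: to O8, to O4 and to the two ring carbons. O8 is a hydroxyl oxygen here, bearing one hydrogen. H8 passes from O8 to O2, which makes O4 and O2 a hydroperoxy group on C6. Neither O4 nor O2 carries a formal charge on this side.

Reaction energies are differences between the separate, relaxed molecules of the two sides; all energies are electronic energies in the gas phase; both levels are run on one set of geometries, from B3LYP-D3(BJ)/def2-SVP. This step's reaction energy reads -40.6 kcal/mol at B3LYP-D3(BJ)/def2-SVP and -31.6 kcal/mol at B3LYP-D3(BJ)/def2-TZVP; that is a shift of +9.0 kcal/mol. Among the 95 steps counted for this class, shifts run from +6.6 kcal/mol to +10.3 kcal/mol in eight cases of ten, with a median of +8.8 kcal/mol; among those counted, this step lies inside that span. As to a further step of the class, add 8.8 kcal/mol to the value at B3LYP-D3(BJ)/def2-SVP, and the result estimates that step's reaction energy at B3LYP-D3(BJ)/def2-TZVP; 2.2 kcal/mol is the margin, that span's farthest reach from its median; such a margin covers the move from one level to the other and says nothing of the error left at the second. For this step the rule yields -40.6 kcal/mol plus 8.8 kcal/mol, that is -31.8 kcal/mol; the calculation at B3LYP-D3(BJ)/def2-TZVP has -31.6 kcal/mol; the two values lie 0.2 kcal/mol apart, inside the margin. With the geometries unchanged, a better level, ωB97M-V/def2-TZVP, gives this step a reaction energy of -42.8 kcal/mol.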